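Which bonds have to be made and broken in `Cl/[CH:4]=[CH:7]/[CH:3]=[CH2:2].O=C1C=CC(=O)[CH:6]=[C:9]1Br>>O=C1C=CC(=O)[C@H:6]2[CH2:2][CH:3]=[CH:7][C@@H:4](Cl)[C@@:9]12Br`, what does each side consist of, and what stands at the reacting atoms?

As drawn, from left to right, this step is a Diels-Alder reaction.

C2-C6 and C4-C9 have to be made, and they are the two new carbon-carbon bonds of the product side. As drawn, C2-C3 drops to a single bond, C7-C4 drops to a single bond and C6-C9 drops to a single bond, while C3-C7 rises to a double bond. The reactant side holds two molecules. One is an open chain of four carbons, C2, C3, C7 and C4, with a methylene end at C2 and a chlorine at the other end, on C4, drawn trans to C3 across C7-C4. The other is a quinone, a six-membered ring with two carbonyl groups, which reacts through C6-C9; C9 bears a bromine and C6 a hydrogen. The product side holds one molecule of two fused six-membered rings: the quinone ring and a new ring of C2, C3, C7, C4, C9 and C6, which share C6-C9. The new C4-C9 bond joins the chlorine-bearing carbon to the bromine-bearing carbon, and the new C2-C6 bond joins the methylene carbon to the hydrogen-bearing ring carbon. C4, C6 and C9 are drawn as stereocentres in the product.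

The class is one in which two molecules become one; energies, geometries and harmonic frequencies alike come from B3LYP-D3(BJ)/def2-SVP, gas phase; each reaction energy is the difference between the separate, relaxed molecules of the two sides: what the product side has, less what the reactant side has.

In electronic energy the reaction energy is -42.3 kcal/mol, with zero-point energy -37.8 kcal/mol: this step's correction comes to +4.5 kcal/mol.

The correction is a change in zero-point energy, the energy that every vibration keeps even at absolute zero: one molecule made from two has more vibrations than the two had together.

Over all 22,029 computed steps in which two molecules become one, whatever their class, none larger than 28 non-hydrogen atoms, the middle one of the corrections is +4.5 kcal/mol; four in five stay between +3.4 kcal/mol and +5.6 kcal/mol; without a class to go by, the estimate is the electronic reaction energy plus 4.5 kcal/mol, give or take 1.1 kcal/mol. That margin comes from the classes counted, most of them cycloadditions, and holds less often outside them.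

In this one class 4,083 steps are counted: median correction +5.1 kcal/mol, four fifths of them between +3.6 kcal/mol and +5.6 kcal/mol; this step's own correction lies inside that range.

With the class known, add 5.1 kcal/mol to a further step's electronic reaction energy to get the one with zero-point energy, with a margin of 1.5 kcal/mol (how far that range reaches from its median); both margins are on the correction between the two kinds of energy, neither on the level's own error.

On this step the rule by the count of molecules gives -37.8 kcal/mol, which is the computed value to the tenth.

Worked with the class's median, -42.3 kcal/mol plus 5.1 kcal/mol comes to -37.2 kcal/mol, 0.6 kcal/mol from the computed -37.8 kcal/mol, inside the class's margin of 1.5 kcal/mol; of the two the rule by the count of molecules lands nearer.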